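`N#C/[CH:5]=[CH:9]/[CH:4]=[CH2:7].N#C[C:1]#[CH:2]>>N#C[C@@H:5]1[CH:9]=[CH:4][CH2:7][C:1](C#N)=[CH:2]1`

`C[Si](C)(C)/[CH:5]=[CH:9]/[CH:4]=[CH2:7].N#C[C:1]#[CH:2]>>C[Si](C)(C)[C@H:5]1[CH:9]=[CH:4][CH2:7][C:1](C#N)=[CH:2]1`

Read from left to right, both reactions drawn here are of one class: each is a Diels-Alder reaction with an alkyne as the dienophile.

In both reactions the dienophile is the same molecule, an alkyne whose two carbons are C1 and C2: C1 carries a cyano group and C2 a hydrogen. Also common to both is the four-carbon chain of the diene, C5, C9, C4 and C7, with double bonds C5-C9 and C4-C7 joined through the single bond C4-C9; C7 is an unsubstituted methylene end. Two new bonds form, C7-C1 and C5-C2, and no bond breaks. C4-C9 rises to a double bond, C7-C4 and C9-C5 each drop to a single bond, and C1-C2, triple in the alkyne, is double in the product. The one group that is changed sits on C5, a terminal carbon of the diene and an atom that gains a bond: the cyano member has a cyano group there, the trimethylsilyl member a trimethylsilyl group, bound to C5 through silicon. The products are six-membered rings of C5, C9, C4, C7, C1 and C2, with double bonds C4-C9 and C1-C2. In each, C7 is a ring methylene, C1 bears its cyano group, and C5 bears a hydrogen and the changed group.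

The energies at both levels rest on the geometries optimised at B3LYP-D3(BJ)/def2-SVP; a barrier means, for both members, the height above the separated molecules; at 1.0 kcal/mol or less a gap counts as too close to call; all barriers here are electronic energies in the gas phase. At B3LYP-D3(BJ)/def2-SVP, the cyano member has a barrier of 15.9 kcal/mol and the trimethylsilyl member one of 13.6 kcal/mol; between the two lies a gap of 2.3 kcal/mol, the trimethylsilyl member being the lower. The barriers at ωB97M-V/def2-TZVP are 20.7 kcal/mol for the cyano member and 19.7 kcal/mol for the trimethylsilyl member; with 1.0 kcal/mol between the two, the barriers are too close to call. The barriers move by +4.8 kcal/mol for the cyano member and by +6.1 kcal/mol for the trimethylsilyl member between B3LYP-D3(BJ)/def2-SVP and ωB97M-V/def2-TZVP; the gap, the trimethylsilyl member's barrier less the cyano member's, goes from -2.3 kcal/mol to -1.0 kcal/mol: a move of 1.3 kcal/mol. With 215 pairs of 239 reactions of this class counted, the same change of level moves a barrier by 5.9 kcal/mol in the median and a pair's gap by 0.5 kcal/mol, sizes without sign; eight of ten gaps move by 1.0 kcal/mol or less; 138 of the pairs have a gap that is called at B3LYP-D3(BJ)/def2-SVP: at ωB97M-V/def2-TZVP the order is kept in 113 of these, turned round in 1 and too close to call in 24; the class's count takes in this pair too. With a further pair of the class in view, the gap at ωB97M-V/def2-TZVP is usually found within 1.0 kcal/mol of the gap at B3LYP-D3(BJ)/def2-SVP; a single barrier is another matter: its median move, 5.9 kcal/mol, is at least twice the gap's, 0.5 kcal/mol; what is counted is what the change of level does to a pair's gap, not the error of either level. For this pair the gap's move is 1.3 kcal/mol: beyond the 1.0 kcal/mol that covers eight cases of ten; the trimethylsilyl member has the lower barrier at B3LYP-D3(BJ)/def2-SVP; at ωB97M-V/def2-TZVP the two are too close to call.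

How often such an estimate holds was counted on some computed cases of the class; for further cases it may hold less often.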